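Two bonds have to break in `Fc1ccc([C:3]2(c3ccc(F)cc3)[N:4]=[N:7][CH2:5][S:8]2)cc1>>Fc1ccc([C-:3](c2ccc(F)cc2)[S+:8]=[CH2:5])cc1.[N:4]#[N:7]`: C5-N7 and N4-C3. Nothing has to be joined that was apart. The starting material is a ring of C3, N4, N7, C5 and S8, with two fluorophenyl groups on C3. With both bonds gone, N4 and N7 leave as dinitrogen, N4-N7 rises to a triple bond, C5-S8 rises to a double bond, and the product carries a formal negative charge on C3 and a formal positive charge on S8.

As drawn, from left to right, this step is a loss of dinitrogen from a 2,5-dihydro-1,3,4-thiadiazole to a reactive thiocarbonyl ylide, which goes on to a thiirane in the Barton-Kellogg olefination.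

For anyone planning around this step, two things are open. How high is the barrier to losing the nitrogen? And how far does that number differ from level to level on the same structures?

The saddle point and the minima on both sides were optimised at B3LYP-D3(BJ)/def2-SVP in gas phase, and every other level here is a single point on those structures. What follows is electronic energy at B3LYP-D3(BJ)/def2-SVP in the gas phase wherever nothing else is named, with each barrier counted from the reactant at its lowest located minimum. The first answer is a barrier in electronic energy above the reactant at its lowest located minimum at B3LYP-D3(BJ)/def2-SVP in the gas phase that comes to 19.6 kcal/mol. Changing only the basis set, the calculation gives a barrier in electronic energy above the reactant at its lowest located minimum at B3LYP-D3(BJ)/6-31G(d)//B3LYP-D3(BJ)/def2-SVP in the gas phase that comes to 19.3 kcal/mol. A second change of basis set brings a barrier in electronic energy above the reactant at its lowest located minimum at B3LYP-D3(BJ)/def2-TZVP//B3LYP-D3(BJ)/def2-SVP in the gas phase that comes to 15.5 kcal/mol. Keeping that last basis set and changing the functional brings a barrier in electronic energy above the reactant at its lowest located minimum at PBE0-D3(BJ)/def2-TZVP//B3LYP-D3(BJ)/def2-SVP in the gas phase that comes to 21.9 kcal/mol. A further functional on that basis set gives a barrier in electronic energy above the reactant at its lowest located minimum at ωB97X-D/def2-TZVP//B3LYP-D3(BJ)/def2-SVP in the gas phase that comes to 25.0 kcal/mol.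

The same levels, in the same sequence, can be asked about the other end of the path: what is the energy of the whole step? The level of the optimisation has a 3.5 kcal/mol reaction energy in electronic energy between the separate, relaxed molecules of the two sides at B3LYP-D3(BJ)/def2-SVP in the gas phase. The first change of basis set brings a 7.3 kcal/mol reaction energy in electronic energy between the separate, relaxed molecules of the two sides at B3LYP-D3(BJ)/6-31G(d)//B3LYP-D3(BJ)/def2-SVP in the gas phase, and the second brings a -6.2 kcal/mol reaction energy in electronic energy between the separate, relaxed molecules of the two sides at B3LYP-D3(BJ)/def2-TZVP//B3LYP-D3(BJ)/def2-SVP in the gas phase. The two other functionals give a 2.3 kcal/mol reaction energy in electronic energy between the separate, relaxed molecules of the two sides at PBE0-D3(BJ)/def2-TZVP//B3LYP-D3(BJ)/def2-SVP in the gas phase and a -0.6 kcal/mol reaction energy in electronic energy between the separate, relaxed molecules of the two sides at ωB97X-D/def2-TZVP//B3LYP-D3(BJ)/def2-SVP in the gas phase.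

What remains is the size of each shift in the barrier, taken from the level of the optimisation. Take the basis sets first. For the first of them, in electronic energy in the gas phase, the change from B3LYP-D3(BJ)/def2-SVP to B3LYP-D3(BJ)/6-31G(d)//B3LYP-D3(BJ)/def2-SVP moves the barrier, counted from the reactant at its lowest located minimum, by 0.3 kcal/mol, which counts as about the same. For the second, in electronic energy in the gas phase, the change from B3LYP-D3(BJ)/def2-SVP to B3LYP-D3(BJ)/def2-TZVP//B3LYP-D3(BJ)/def2-SVP lowers the barrier, counted from the reactant at its lowest located minimum, by 4.1 kcal/mol. The two functionals come next. With the first of them, in electronic energy in the gas phase, the change from B3LYP-D3(BJ)/def2-SVP to PBE0-D3(BJ)/def2-TZVP//B3LYP-D3(BJ)/def2-SVP raises the barrier, counted from the reactant at its lowest located minimum, by 2.3 kcal/mol. And with the second, in electronic energy in the gas phase, the change from B3LYP-D3(BJ)/def2-SVP to ωB97X-D/def2-TZVP//B3LYP-D3(BJ)/def2-SVP raises the barrier, counted from the reactant at its lowest located minimum, by 5.4 kcal/mol.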